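How far along its path does the saddle point of the step `Fc1c(F)c(F)c([C@@:7]23[CH:6]=[CH:2][C@@H:11]([CH:10]=[CH:3]2)[CH2:4][CH2:9]3)c(F)c1F>>Fc1c(F)c(F)c(-[c:7]2[cH:6][cH:2][cH:11][cH:10][cH:3]2)c(F)c1F.[CH2:4]=[CH2:9]` lie, how does that position go with the reaction energy, and does this step go with its class?

C7-C9 and C11-C4 have to break, and what has to be made is a double bond at C4-C9 and an arene ring around C7, all between atoms that are already bonded.

As drawn, from left to right, this step is a retro-Diels-Alder loss of an alkene from a bicyclooctadiene to an arene.

The reactant is a bicyclic core with two bridgeheads, C7 and C11. Three two-carbon bridges join them: C6 and C2 in one, C3 and C10 in the second, C9 and C4 in the third. C6-C2 and C10-C3 are drawn as double bonds, and C4-C9 is drawn as a single bond between two methylene carbons. Any two bridges make a six-membered ring with the bridgeheads, which gives three such rings in the reactant. The ring of C7, C6, C2, C11, C10 and C3 carries both double bonds, and it is this ring that ends up as the arene.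

Breaking C7-C9 frees the third bridge from C7, and breaking C11-C4 frees it from C11. C4 and C9 leave as ethene, `[CH2:4]=[CH2:9]`, and C4-C9 rises to a double bond. In the remaining ring, C7-C6, C7-C3, C2-C11 and C11-C10 gain double-bond character: each is drawn single in the reactant and as an arene bond in the product. C6-C2 and C10-C3 are double as drawn in the reactant and arene bonds in the product.

C7 bears the pentafluorophenyl group, whose five ring carbons other than the point of attachment each carry fluorine, including the two carbons next to that point. C11 bears one hydrogen. C9 and C4 each bear two hydrogens and no other group. C6, C2, C10 and C3 each bear one hydrogen; C6 and C3 flank C7, while C2 and C10 flank C11. Of the two bonds that break, C7-C9 runs from the carbon carrying the aryl group, and C11-C4 runs from the carbon carrying hydrogen. The arene product, `Fc1c(F)c(F)c(-[c:7]2[cH:6][cH:2][cH:11][cH:10][cH:3]2)c(F)c1F`, is a plain phenyl ring made of the six atoms named above, joined at C7 to the pentafluorophenyl ring.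

At B3LYP-D3(BJ)/def2-SVP in the gas phase: electronic energies, counted from the minimum at the reactant end of the path; a bond's progress is the share made of its change in Wiberg bond order between the path's two ends.

This step's barrier is 24.9 kcal/mol and its reaction energy -12.9 kcal/mol.

At the saddle point C7-C9 measures 2.18 Å (bond order 0.44) and C11-C4 measures 2.00 Å (bond order 0.53).

There the two breaking bonds have come 49% of their way on the mean; in its class, 43 steps computed alike, the median is 50% and eight of ten lie between 49% and 50%: this step lies at the lower edge of that span.

Of these steps the half with a reaction energy of -10.3 kcal/mol or under has its saddle points at a median of 49%, the other half at 50%: in this class the two halves do not part clearly; this step is of the more downhill half.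

From class to class: of the 87 classes computed alike, the third whose median reaction energies are the most downhill (-107.9 kcal/mol to -31.5 kcal/mol) has its classes' saddle points at a median of 27%, the middle third 39%, the third at the uphill end (-9.5 kcal/mol to +39.7 kcal/mol) 51%; this step's class, at -10.3 kcal/mol, is of the middle third; for related steps textbooks know this direction, the more downhill the earlier the saddle point, as the Hammond postulate. With the geometries unchanged, a better level, ωB97M-V/def2-TZVP, gives this step a barrier of 32.2 kcal/mol and a reaction energy of -6.9 kcal/mol. At ωB97M-V/def2-TZVP the median reaction energy for this step's class would be about -5 kcal/mol in place of -10.3 kcal/mol.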